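Which bonds form and which break in this step, and between which named atoms? In `[BH3-:7][NH3+:5].C/[N:1]=[CH:9]/C1CC1>>[BH2:7][NH2:5].C[NH:1][CH2:9]C1CC1`, the imine carbon C9 carries a cyclopropyl ring and one hydrogen, and the imine nitrogen N1 carries a methyl group; B7 carries three hydrogens, H7 among them, and N5 carries three, H5 among them. As drawn, from left to right, this step is a transfer of two hydrogens from an amine borane to an imine. The left side holds the amine borane, with a formal negative charge on B7 and a formal positive charge on N5, and the imine, with a double bond between N1 and C9. The right side holds the aminoborane `[BH2:7][NH2:5]`, with two hydrogens each on B7 and N5, both atoms neutral as drawn, and the amine `C[NH:1][CH2:9]C1CC1`. H5 passes from N5 to N1: H5-N5 breaks and H5-N1 forms. H7 passes from B7 to C9: B7-H7 breaks and H7-C9 forms. C9-N1 drops to a single bond. In the amine, N1 bears the methyl group, the former H5 and C9, and C9 bears the cyclopropyl ring and two hydrogens, the former H7 one of them. By reaction energy is meant the difference between the separate, relaxed molecules of the two sides; only the level of the energy changes: the geometries are those of B3LYP-D3(BJ)/def2-SVP; electronic energies in the gas phase are used throughout. From M06-2X/def2-TZVP to ωB97M-V/def2-TZVP this step's reaction energy goes from -26.3 kcal/mol to -25.3 kcal/mol: a shift of +1.0 kcal/mol. For this class (127 counted steps), the shift has its median at +1.2 kcal/mol; +0.8 kcal/mol to +1.6 kcal/mol holds eight of ten; this step is among those counted and lies inside that span. For a further step in this class, add 1.2 kcal/mol to its reaction energy at M06-2X/def2-TZVP to estimate the one at ωB97M-V/def2-TZVP; the margin is 0.4 kcal/mol, that span's farthest reach from its median; the margin tells how well the one level can stand in for the other in this class, not how accurate either is. Applied to this step, the rule turns -26.3 kcal/mol into -25.1 kcal/mol (plus 1.2 kcal/mol); the value computed at ωB97M-V/def2-TZVP is -25.3 kcal/mol; the difference, 0.2 kcal/mol, is inside the margin.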